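Two bonds have to break and one has to form in `N[C:7](=O)[CH2:4][CH2:2]O>>O[CH:2]=[CH2:4].N[CH:7]=O`: C7-H2 forms, C2-H2 breaks and C7-C4 breaks.

This step is classed by the bonds that change in it: a carbon-hydrogen bond forms, a carbon-carbon bond breaks, a carbon-hydrogen bond breaks and a carbon-carbon single bond becomes a double bond; the other members are steps that start from one molecule, taken from two public data sets and computed anew, that share this pattern. Of a structure only the changing bonds, and which of them have an atom in common, decide on membership; 10 non-hydrogen atoms is the largest member's size.

What is the reactant? It is a primary amide whose open carbon chain ends in a hydroxyl group. C7 is the amide carbon: it bears the carbonyl oxygen and the amino group, and its remaining bond goes to C4. C4 is a methylene group standing between C7 and C2. C2 is a second methylene group, and it bears the hydroxyl group, H2 and one further hydrogen.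

Where does H2 go? It starts on C2 and ends on C7, with C4 between these two carbons in the chain.

What becomes of the chain? The reactant comes apart into two molecules, and C4-C2 rises to a double bond.

What do the reacting atoms make at the saddle point? C7, C4, C2 and H2 form a ring of four atoms there.

What comes out? One product is the enol `[CH2:4]=[CH:2]O`, with its hydroxyl group on C2 of the new double bond. The other is formamide, `N[CH:7]=O`, in which C7 now bears the former H2.

Counted from the minimum at the reactant end of the path: electronic energies, gas phase, geometries from B3LYP-D3(BJ)/def2-SVP throughout.

From M06-2X/def2-TZVP to ωB97M-V/def2-TZVP this step's barrier goes from 93.0 kcal/mol to 92.2 kcal/mol: by -0.8 kcal/mol. For that change the class's median is +0.2 kcal/mol over 309 steps computed alike; eight of ten lie between -1.6 kcal/mol and +1.3 kcal/mol; this step lies inside that span. A small median move, +0.2 kcal/mol: the allowance is what to mind; for a next step of this class computed alike, add the class's median to its barrier at M06-2X/def2-TZVP and allow 1.8 kcal/mol either way for the barrier at ωB97M-V/def2-TZVP: the sum lay that near in eight of ten or more of the steps counted. 0.8 kcal/mol is this step's miss with nothing added, 1.0 kcal/mol its miss with the median added (93.0 kcal/mol gives 93.2 kcal/mol, against 92.2 kcal/mol at ωB97M-V/def2-TZVP); the second is within the allowance; for this one step adding the median widens the miss. This step is one of the 309 steps counted.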